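`CC[C:6]([CH:4]=[CH2:9])=[N+:2]=[N-:8]`

An ethyl group and a vinyl group sit on the diazo carbon C6 of the reactant in the reaction drawn as `CC[C:6]([CH:4]=[CH2:9])=[N+:2]=[N-:8]>>CC[C:6]1=[CH:4][CH2:9][N:8]=[N:2]1`. The step drawn here, read from left to right, is a 1,5-electrocyclisation of a vinyldiazo compound to a 3H-pyrazole. The vinyl group is attached to C6 through C4, which bears one hydrogen, and ends in the methylene carbon C9; the diazo unit runs from C6 through N2, formally positive, to the terminal N8, formally negative. C9-N8 forms, and C4-C6 rises to a double bond while C9-C4 and C6-N2 each drop to a single bond. The product `CC[C:6]1=[CH:4][CH2:9][N:8]=[N:2]1` has a new five-membered ring of C6, C4, C9, N8 and N2, carries no formal charges, and has C9 as a ring methylene bonded to N8. On geometries from B3LYP-D3(BJ)/def2-SVP throughout: electronic energies in the gas phase, with barriers from the reactant at its lowest located minimum. This step's barrier reads 25.4 kcal/mol at B3LYP-D3(BJ)/def2-SVP and 25.2 kcal/mol at B3LYP-D3(BJ)/def2-TZVP, a move by -0.2 kcal/mol. Its class, 65 steps computed alike, has a median of +0.1 kcal/mol for that change, with eight of ten from -0.6 kcal/mol to +0.3 kcal/mol: this step lies inside that span. The class's median move is small, +0.1 kcal/mol, so it is the allowance that counts; for a next step of this class computed alike, add the class's median to its barrier at B3LYP-D3(BJ)/def2-SVP and allow 0.7 kcal/mol either way for the barrier at B3LYP-D3(BJ)/def2-TZVP: it held in eight of ten or more of these steps. With nothing added this step's barriers at B3LYP-D3(BJ)/def2-SVP and at B3LYP-D3(BJ)/def2-TZVP lie 0.2 kcal/mol apart; the class's median added gives a sum of 25.5 kcal/mol, 0.3 kcal/mol away: within the allowance; here the barrier at B3LYP-D3(BJ)/def2-SVP taken as it is lies nearer than the sum. This step is itself among the 65 steps counted.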